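Notes to self on the azide plus enamine cycloaddition, `N#CC[N:6]=[N+:1]=[N-:7].CN(C)[CH:2]=[CH2:3]>>CN(C)[C@@H:2]1[N:6](CC#N)[N:1]=[N:7][CH2:3]1`.

Start with what sits where. The azide `N#CC[N:6]=[N+:1]=[N-:7]` carries a cyanomethyl group on N6. N1 is the central nitrogen with the formal positive charge, and N7 is the terminal nitrogen with the formal negative charge. The alkene partner `[CH2:3]=[CH:2]N(C)C` has the dimethylamino group on C2, while C3 is an unsubstituted methylene end. In the product `CN(C)[C@H:2]1[CH2:3][N:7]=[N:1][N:6]1CC#N` the substituted nitrogen N6 is joined to the carbon that bears the dimethylamino group, and the terminal nitrogen N7 is joined to the methylene carbon. The drawn product ring has five members, three nitrogens and two carbons.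

Bond bookkeeping from the drawings. N6-C2 forms. N7-C3 forms. N6-N1 drops to a single bond, and C2-C3 drops to a single bond. The formal charges on N1 and N7 are gone in the product. The reacting atoms form a ring of five atoms at the transition state.

Questions to carry along the path. Do the two new bonds change one after the other, and if so in which order? Where in the stretch of bond changes does the transition state lie? How high is the barrier?

Conventions, said once. On energies, what follows is electronic energy at B3LYP-D3(BJ)/def2-SVP in the gas phase wherever nothing else is named, with each barrier counted from the complex of the two partners. On bonding, the bond orders are of Wiberg's kind, in the IAO basis.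

Now walk the path from the reactant end. The thing to look at here is how the two ends of the azide stand relative to the two alkene carbons, meaning the two distances and what bonding there is across each gap. In the computed path, 1% into the stretch of the path in which the bonds change, the electronic energy at B3LYP-D3(BJ)/def2-SVP in the gas phase stands at 5.0 kcal/mol above the complex of the two partners; N6-C2 is 2.82 Å long (bond order 0.03), N7-C3 is 2.56 Å long (0.08).

Next, the top of the profile. On its position, the transition state lies at 31% of the stretch of the path in which the bonds change. The climb comes out as a 9.6 kcal/mol barrier in electronic energy above the complex of the two partners at B3LYP-D3(BJ)/def2-SVP in the gas phase. A single-point energy on the same geometry gives a 15.1 kcal/mol barrier in electronic energy above the complex of the two partners at ωB97M-V/def2-TZVP//B3LYP-D3(BJ)/def2-SVP in the gas phase.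

Then the question of sequence for the two new bonds. According to the bond orders followed point by point, along the path N7-C3 changes before N6-C2.

Last stop is the product end of the stretch. What to check here is each of the two ring-closing contacts against a normal single bond, in length and in bond order, and where the energy stands against the complex. The calculation finds that 98% into the stretch of the path in which the bonds change, the electronic energy at B3LYP-D3(BJ)/def2-SVP in the gas phase stands at 14.1 kcal/mol below the complex of the two partners; N6-C2 is 1.63 Å long (bond order 0.79), N7-C3 is 1.48 Å long (0.99).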